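`COc1ccc([N:3]=[N+:5]=[N-:6])cc1.C/[CH:1]=[CH:7]\C=O`

The azide's three nitrogens are N3, N5 and N6, and the group that varies sits directly on N3. In one member that group is 4-methoxyphenyl, joined through a ring carbon, as in `COc1ccc(N=[N+]=[N-])cc1`. In the other it is trimethylsilyl, joined through silicon, as in `C[Si](C)(C)N=[N+]=[N-]`. Both azides meet the same partner, `C/[CH:1]=[CH:7]\C=O`, whose C7 bears the aldehyde group and whose C1 bears the methyl group.

The step as drawn for the 4-methoxyphenyl member is `COc1ccc([N:3]=[N+:5]=[N-:6])cc1.C/[CH:1]=[CH:7]\C=O>>COc1ccc([N:3]2[N:5]=[N:6][C@@H:1](C)[C@H:7]2C=O)cc1`. N3-C7 forms, N6-C1 forms, and a ring of five atoms closes. So the change sits on an atom that gains a bond.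

What should the change do? The forecaster reasoned that the azide would donate from its occupied orbital into the empty orbital of the enal. It reasoned that the 4-methoxyphenyl group would raise that occupied orbital. It argued that N3 would have to bend and give up part of its conjugation with the arene. The forecaster expected this loss to offset part of the gain. The trimethylsilyl group was expected to raise the same orbital with no conjugation to sacrifice. The forecaster concluded that the trimethylsilyl member would have the lower barrier by a stated margin.

The setting, unless another is named: electronic energy, ωB97M-V/def2-TZVP//B3LYP-D3(BJ)/def2-SVP, the gas phase, with a barrier measured from the separated molecules. The blind forecast that the trimethylsilyl member would have the lower barrier does not hold: the barrier in electronic energy above the separated molecules at ωB97M-V/def2-TZVP//B3LYP-D3(BJ)/def2-SVP in the gas phase for the 4-methoxyphenyl member, 18.1 kcal/mol, is lower than that for the trimethylsilyl member, 20.2 kcal/mol. As for the size of the gap, the blind forecast of 2.0 kcal/mol for the gap by which the trimethylsilyl member would lie below the other, both barriers taken in electronic energy above the separated molecules at ωB97M-V/def2-TZVP//B3LYP-D3(BJ)/def2-SVP in the gas phase, came out 4.1 kcal/mol too large.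

From one member to the other, the barrier in electronic energy above the separated molecules at ωB97M-V/def2-TZVP//B3LYP-D3(BJ)/def2-SVP in the gas phase of the 4-methoxyphenyl member lies 2.1 kcal/mol below that of the trimethylsilyl member. At the level of the geometries, the barrier in electronic energy above the separated molecules at B3LYP-D3(BJ)/def2-SVP in the gas phase for the trimethylsilyl member, 14.4 kcal/mol, is higher than that for the 4-methoxyphenyl member, 12.6 kcal/mol.

What do the two transition states look like? Bond orders are Wiberg bond orders in the IAO basis and charges are IAO charges, at B3LYP-D3(BJ)/def2-SVP. The group stands on N3. The bonds to ask about are N3-C7 and N6-C1. At the transition state of the 4-methoxyphenyl member, N6-C1 is further along than N3-C7.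

How evenly do the bonds change? The synchronicity at the transition state of the trimethylsilyl member, 0.86, is larger than that at the transition state of the 4-methoxyphenyl member, 0.78. The two members are about the same in the mean share of their change in bond order that the two forming bonds have made, the charge on C7 and the charge on C1, all at the transition state.

Where does each step end? The reaction energy in electronic energy between the separate, relaxed molecules of the two sides at ωB97M-V/def2-TZVP//B3LYP-D3(BJ)/def2-SVP in the gas phase for the 4-methoxyphenyl member, -28.4 kcal/mol, is lower than that for the trimethylsilyl member, -22.7 kcal/mol.

Now the charges on the two nitrogens that gain a bond. On the atom that carries the group, the charge on N3 at the transition state of the 4-methoxyphenyl member, -0.16 e, is more positive than that at the transition state of the trimethylsilyl member, -0.40 e. At the other end of the azide, the charge on N6 at the transition state of the trimethylsilyl member, -0.21 e, is more negative than that at the transition state of the 4-methoxyphenyl member, -0.17 e.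

Which of these charges goes along with the barrier in this pair?

In this pair the lower barrier in electronic energy above the separated molecules at ωB97M-V/def2-TZVP//B3LYP-D3(BJ)/def2-SVP in the gas phase goes with the less negative charge on N6 at the transition state.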